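I start from the drawing: `C[N:3]=[N+:5]=[N-:1].COC(C[C:7]#[CH:6])OC>>COC(C[c:7]1[n:3](C)[n:5][n:1][cH:6]1)OC`. A methyl group sits on N3 of the azide. N1 is the bare end, and N5 stands between the two. On the other partner, a hydrogen sits on C6. C7 carries a methylene, and that methylene leads to a carbon with two methoxy groups. Two bonds must form: N3-C7 and N1-C6. The product holds a ring of five atoms.

The step drawn here, read from left to right, is a 1,3-dipolar cycloaddition of an azide to an alkyne.

What should the structures promise? The forecaster judged the alkyne unactivated. It reasoned that the side chain stood too remote to polarize the triple bond. The forecaster judged the azide just as plain. It reasoned that such partners should react sluggishly. It expected the methyl group on N3 and the methylene on C7 to add to the barrier. For the energy of the whole step, the forecaster reasoned that the new sigma bonds should outweigh the weak alkyne pi bond. It expected a strongly exothermic step, with the side chain as a spectator.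

Now I need terms for the count. I settle them here: unless the sentence names something else, read every energy as electronic energy at ωB97M-V/def2-TZVP on geometries from B3LYP-D3(BJ)/def2-SVP in the gas phase and every barrier as measured from the separated molecules.

I take the bare climb. It comes out as a 19.2 kcal/mol barrier in electronic energy above the separated molecules at ωB97M-V/def2-TZVP//B3LYP-D3(BJ)/def2-SVP in the gas phase.

The blind forecast of 25.5 kcal/mol for the barrier in electronic energy above the separated molecules at ωB97M-V/def2-TZVP//B3LYP-D3(BJ)/def2-SVP in the gas phase turned out 6.3 kcal/mol too high.

I go on to the other kinds of energy, one at a time. With zero-point energy included, I have a 20.1 kcal/mol barrier in electronic energy with zero-point energy above the separated molecules at ωB97M-V/def2-TZVP//B3LYP-D3(BJ)/def2-SVP in the gas phase. Enthalpy brings a 19.6 kcal/mol barrier in enthalpy above the separated molecules at ωB97M-V/def2-TZVP//B3LYP-D3(BJ)/def2-SVP in the gas phase.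

The free energy of activation is the free-energy gap between the starting state and the saddle point, the term that enters a rate constant. Here I get a 32.0 kcal/mol barrier in free energy (harmonic, 1 atm) above the separated molecules at ωB97M-V/def2-TZVP//B3LYP-D3(BJ)/def2-SVP in the gas phase. Going from electronic energy to free energy (harmonic, 1 atm) at B3LYP-D3(BJ)/def2-SVP in the gas phase raises the barrier, counted from the separated molecules, by 12.8 kcal/mol. The treatment of the low modes comes next, with a 33.0 kcal/mol barrier in free energy (low modes after Grimme, 1 atm) above the separated molecules at ωB97M-V/def2-TZVP//B3LYP-D3(BJ)/def2-SVP in the gas phase. A change of standard state gives a 30.1 kcal/mol barrier in free energy (harmonic, 1 M) above the separated molecules at ωB97M-V/def2-TZVP//B3LYP-D3(BJ)/def2-SVP in the gas phase. With both changes I land on a 31.1 kcal/mol barrier in free energy (low modes after Grimme, 1 M) above the separated molecules at ωB97M-V/def2-TZVP//B3LYP-D3(BJ)/def2-SVP in the gas phase.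

Now the zero. The two partners also form a complex, and I can count from there. That count gives a 23.3 kcal/mol barrier in electronic energy above the complex of the two partners at ωB97M-V/def2-TZVP//B3LYP-D3(BJ)/def2-SVP in the gas phase. Counted from the complex of the two partners the barrier in electronic energy at B3LYP-D3(BJ)/def2-SVP in the gas phase is 6.4 kcal/mol higher than counted from the separated molecules. One caution: in a basis of this size each partner borrows the other's basis functions once the two are close, which lowers the complex and the transition state by a few kcal/mol against the separated molecules (basis-set superposition). From the same zero, I note a 25.2 kcal/mol barrier in free energy (harmonic, 1 atm) above the complex of the two partners at ωB97M-V/def2-TZVP//B3LYP-D3(BJ)/def2-SVP in the gas phase.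

Last, where does the step lead?

The path has a reaction energy that comes to -71.4 kcal/mol in electronic energy between the minima at the two ends of the path at ωB97M-V/def2-TZVP//B3LYP-D3(BJ)/def2-SVP in the gas phase.

I also note a reaction energy that comes to -69.5 kcal/mol in electronic energy between the minima at the two ends of the path at B3LYP-D3(BJ)/def2-SVP in the gas phase.

The two sides show a reaction energy that comes to -77.2 kcal/mol in electronic energy between the separate, relaxed molecules of the two sides at ωB97M-V/def2-TZVP//B3LYP-D3(BJ)/def2-SVP in the gas phase.

The blind forecast of -60.0 kcal/mol for the reaction energy in electronic energy between the separate, relaxed molecules of the two sides at ωB97M-V/def2-TZVP//B3LYP-D3(BJ)/def2-SVP in the gas phase turned out 17.2 kcal/mol too high.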